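At what point of its path does the saddle point of the step `CC(C)OC/[CH:2]=[O+:5]/[BH3-:4]>>CC(C)OC[CH2:2][O:5][BH2:4]` lie, and where does that place the step among the steps of its class?

The bond H4-C2 has to form and the bond B4-H4 has to break, while C2-O5 drops to a single bond. As drawn, from left to right, this step is a hydride shift from boron to carbon in the Lewis adduct of a borane and a carbonyl compound.

As plain structures, the reactant is `[BH3-:4]/[O+:5]=[CH:2]/COC(C)C` and the product is `[BH2:4][O:5][CH2:2]COC(C)C`. In the reactant, the boron atom B4 carries three hydrogens, H4 among them, and is joined to O5. B4 bears the formal negative charge and O5 the formal positive charge. O5 is joined by a double bond to C2, the carbonyl carbon. C2 carries one hydrogen of its own, and its remaining bond goes to a methylene group. That methylene group is joined to an ether oxygen, and this oxygen carries an isopropyl group, so an isopropoxy group stands on the carbon next to C2. The carbonyl compound in the adduct is an aldehyde. Boron bears only hydrogens besides its bond to oxygen. Neither molecule as drawn contains a ring.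

In the step, H4 leaves B4 and ends on C2. One bond forms and one bond breaks. In the product, C2 has four single bonds: to O5, to the former H4, to its own hydrogen and to the methylene group. O5 has two single bonds, one to C2 and one to B4, and carries no formal charge. B4 keeps two hydrogens and also carries no formal charge. B4-O5 is drawn as a single bond on both sides. The methylene group and the isopropoxy group are drawn the same in reactant and product, and every bond that changes lies among the four atoms C2, H4, B4 and O5. Nothing enters or leaves, and reactant and product are isomers.

A bond's progress is the share made of its change in Wiberg bond order from end to end of the path; the energies, electronic, in the gas phase, at B3LYP-D3(BJ)/def2-SVP, count from the minimum at the reactant end of the path. This step's barrier is 14.3 kcal/mol and its reaction energy -39.0 kcal/mol. The saddle point has H4-C2 at 2.08 Å (bond order 0.07) and B4-H4 at 1.25 Å (bond order 0.87). At the saddle point the two forming and breaking bonds have come 7% of their way on the mean; its class, 85 steps computed alike, has a median of 10%, with eight of ten from 4% to 14%: this step lies inside that span. These steps split at their median reaction energy, -37.5 kcal/mol: the more downhill half has its saddle points at a median of 12%, the other half at 10%: 2 points apart, the more downhill half the further along, but step by step the tie is weak (a correlation of -0.16 between reaction energy and progress; short of -0.50): in this class the two halves do not part clearly; this step is of the more downhill half. From class to class: of the 116 classes computed alike, the third whose median reaction energies are the most downhill (-107.7 kcal/mol to -31.9 kcal/mol) has its classes' saddle points at a median of 27%, the middle third 40%, the third at the uphill end (-6.0 kcal/mol to +37.8 kcal/mol) 51%; this step's class, at -37.5 kcal/mol, is of the first third; for related steps textbooks know this direction, the more downhill the earlier the saddle point, as the Hammond postulate; inside this step's own class, as said, the halves do not show it. Within 6 points of the median of this step's class: there lie eight of ten or more of its steps, and so much a next step of the class has to allow for.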